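Look first at what sits on the reacting carbons in `CO[C:2]([CH:9]=[CH2:5])=[CH2:3].COC(=O)[C:6](F)=[CH2:4]>>COC(=O)[C@:6]1(F)[CH2:5][CH:9]=[C:2](OC)[CH2:3][CH2:4]1`. In the diene, C2 carries a methoxy group and has the methylene end C3 on one side, while C9 on its other side holds a single hydrogen and leads to the methylene end C5. In the dienophile, C6 carries both a fluorine and the ester group, and its partner C4 is a bare methylene end.

The step drawn here, read from left to right, is a Diels-Alder reaction. C5-C6 and C3-C4 form and close a ring of six atoms. C9-C2 rises to a double bond, while C5-C9, C2-C3 and C6-C4 each drop to a single bond.

From these groups one would expect the methoxy group to raise the diene's highest occupied orbital. The ester should likewise lower the dienophile's lowest unoccupied orbital, so the electronic match should be good. The forecaster judged the fluorine on C6 ambiguous. It reasoned that the fluorine should make the dienophile more electrophilic, but that it would also burden the carbon that must turn tetrahedral. For the reaction energy, the forecaster reasoned that turning two pi bonds into two sigma bonds should release energy. It thought that the new fluorinated carbon and the methoxy-bearing double bond in the ring would give some of that back.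

Now to the calculation, where energies are given in electronic energy at ωB97M-V/def2-TZVP//B3LYP-D3(BJ)/def2-SVP in the gas phase and a barrier is counted from the separated molecules, unless something else is named. The path runs through an exo transition state, with six reacting atoms in its ring and the ester carbonyl s-cis to the C6-C4 double bond. That saddle point stands at a barrier of 20.8 kcal/mol above the separated molecules, in electronic energy at ωB97M-V/def2-TZVP//B3LYP-D3(BJ)/def2-SVP in the gas phase. The blind forecast of 21.5 kcal/mol for the barrier in electronic energy above the separated molecules at ωB97M-V/def2-TZVP//B3LYP-D3(BJ)/def2-SVP in the gas phase came out 0.7 kcal/mol too high, which counts as a hit.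

A chemist mixing the two partners may also ask where the count starts. Begin at the complex that they form, and the same saddle point carries a barrier of 22.6 kcal/mol above the complex of the two partners, in electronic energy at ωB97M-V/def2-TZVP//B3LYP-D3(BJ)/def2-SVP in the gas phase.

Next, hold the structures and swap the method: with the saddle point and the minima on both sides kept as optimised at B3LYP-D3(BJ)/def2-SVP, the barrier in electronic energy above the separated molecules in the gas phase comes to 13.3 kcal/mol at B3LYP-D3(BJ)/def2-SVP, 21.4 kcal/mol at B3LYP/6-31G(d), 13.9 kcal/mol at PBE0-D3(BJ)/def2-TZVP and 20.8 kcal/mol at ωB97M-V/def2-TZVP. Taking one of these on its own, going from B3LYP-D3(BJ)/def2-SVP to B3LYP/6-31G(d)//B3LYP-D3(BJ)/def2-SVP, in electronic energy in the gas phase, raises the barrier, counted from the separated molecules, by 8.1 kcal/mol. For the other one, going from B3LYP-D3(BJ)/def2-SVP to PBE0-D3(BJ)/def2-TZVP//B3LYP-D3(BJ)/def2-SVP, in electronic energy in the gas phase, moves the barrier, counted from the separated molecules, by 0.6 kcal/mol: the two values count as about the same.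

Solvent enters at the end of the list. With a polar medium around the molecules, at B3LYP-D3(BJ)/def2-SVP, in electronic energy, the SMD (solvation model based on density) continuum model of acetonitrile in place of the gas phase lowers the barrier, counted from the separated molecules, by 1.9 kcal/mol. Next to it, at B3LYP-D3(BJ)/def2-SVP, in electronic energy, a conductor-like polarizable continuum model of toluene in place of the gas phase moves the barrier, counted from the separated molecules, by 0.5 kcal/mol: the two values count as about the same.

The step ends in the ring product. The separate molecules span a reaction energy of -49.6 kcal/mol between the separate, relaxed molecules of the two sides, in electronic energy at ωB97M-V/def2-TZVP//B3LYP-D3(BJ)/def2-SVP in the gas phase. The blind forecast of -38.0 kcal/mol for the reaction energy in electronic energy between the separate, relaxed molecules of the two sides at ωB97M-V/def2-TZVP//B3LYP-D3(BJ)/def2-SVP in the gas phase came out 11.6 kcal/mol too high. The path itself spans a reaction energy of -38.1 kcal/mol between the minima at the two ends of the path, in electronic energy at ωB97M-V/def2-TZVP//B3LYP-D3(BJ)/def2-SVP in the gas phase. The geometry method gives a reaction energy of -35.3 kcal/mol between the minima at the two ends of the path, in electronic energy at B3LYP-D3(BJ)/def2-SVP in the gas phase.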